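`CC1(C)C[C@H:1]2[CH:4]=[N:3][C@:6]1(C)[N:8]=[N:9]2>>CC1(C)C[CH:1]=[CH:4][N:3]=[C:6]1C.[N:9]#[N:8]`

`C[C@]1(S(C)(=O)=O)C[C@H:1]2[CH:4]=[N:3][C@:6]1(C)[N:8]=[N:9]2>>C[C@]1(S(C)(=O)=O)C[CH:1]=[CH:4][N:3]=[C:6]1C.[N:9]#[N:8]`

As drawn, from left to right, either reaction is a retro-Diels-Alder loss of dinitrogen from the bridged adduct of an azine and an alkene or allene.

The single change between the two structures is one substituent: where the methyl member has two methyl groups on an unlabelled ring carbon, the methylsulfonyl member has a methyl group and a methylsulfonyl group. Each reactant is a bicyclic molecule with bridgeheads C1 and C6, which carry a hydrogen and a methyl group respectively. Three two-atom bridges join them: the imine unit of C4 and N3, the azo unit of N8 and N9, and a methylene group linked to the substituted carbon. That substituted carbon is bonded directly to C6, so the changed group sits next to a reacting atom, on a carbon that keeps all its bonds. In both members two bonds break, C6-N8 and N9-C1, and no bond forms between atoms previously unconnected. C4-N3 drops to a single bond, while C1-C4 and C6-N3 each rise to a double bond. N8-N9 rises to a triple bond. The products are dinitrogen and a dihydropyridine. Its six-membered ring retains the changed group on the carbon beside the methyl-bearing imine carbon.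

The energies at both levels rest on the geometries optimised at B3LYP-D3(BJ)/def2-SVP; no lower barrier is named where the two lie within 1.0 kcal/mol; the kind of energy and the medium stay the same throughout: electronic energy, in the gas phase; for either member a barrier is the height above the reactant at its lowest located minimum. The methyl member comes to a barrier of 6.8 kcal/mol at B3LYP-D3(BJ)/def2-SVP, the methylsulfonyl member to one of 5.1 kcal/mol; the gap is 1.7 kcal/mol, and the lower barrier is the methylsulfonyl member's. The methyl member's barrier stands at 10.1 kcal/mol and the methylsulfonyl member's at 8.4 kcal/mol at ωB97M-V/def2-TZVP: the methylsulfonyl member has the lower barrier, by 1.7 kcal/mol. Between B3LYP-D3(BJ)/def2-SVP and ωB97M-V/def2-TZVP the two barriers move by +3.3 kcal/mol (the methyl member) and +3.3 kcal/mol (the methylsulfonyl member); the gap, the methylsulfonyl member's barrier less the methyl member's, stays at -1.7 kcal/mol: unchanged to the tenth. Taking the counted pairs of the class together, 416 pairs of 385 reactions, the median size of a barrier's move is 3.4 kcal/mol, that of a gap's move 0.2 kcal/mol; 0.4 kcal/mol or less is the move of eight gaps in ten; of the 71 pairs whose gap is called at B3LYP-D3(BJ)/def2-SVP, the order at ωB97M-V/def2-TZVP is the same in 56, the reverse in none and too close to call in 15; this pair is one of those counted. If a further pair of this class is in question, take the gap at B3LYP-D3(BJ)/def2-SVP as the estimate of the gap at ωB97M-V/def2-TZVP, usually to within 0.4 kcal/mol; a single barrier is another matter: its median move, 3.4 kcal/mol, is at least twice the gap's, 0.2 kcal/mol; what is counted is what the change of level does to a pair's gap, not the error of either level. This pair's own move of the gap, 0.0 kcal/mol, lies within the 0.4 kcal/mol that covers eight cases of ten; the pair's order holds: the methylsulfonyl member has the lower barrier at B3LYP-D3(BJ)/def2-SVP and at ωB97M-V/def2-TZVP.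

How often such an estimate holds was counted on some computed cases of the class; for further cases it may hold less often.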